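`O=[N+]([O-])c1cccc(/[CH:8]=[CH:2]/[CH2:7][N:1]=[N+:4]=[N-:9])c1`

Start with the groups on the reacting atoms: an aryl ring sits on C8, an azide group sits on C7, and C2 stands between those two carbons. Here is the step as drawn: `O=[N+]([O-])c1cccc(/[CH:8]=[CH:2]/[CH2:7][N:1]=[N+:4]=[N-:9])c1>>O=[N+]([O-])c1cccc([C@H:8]([N:9]=[N+:4]=[N-:1])[CH:2]=[CH2:7])c1`. The step drawn here, read from left to right, is a [3,3]-sigmatropic shift of an allylic azide (Winstein rearrangement).

What is the molecule on the left? It is an open chain of three carbons, with C2-C8 as a double bond drawn trans. The aryl ring is a benzene ring with a nitro group meta to the chain. C8 and C2 each carry one hydrogen, and C7 is a methylene carbon bonded to N1. You can follow the azide outward from there as N1, N4, N9: N4 has the formal plus charge, and N9, the end atom, has the formal minus charge.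

And the molecule on the right? It is an isomer of the one on the left. C8 is now a saturated carbon with four different partners: hydrogen, the aryl ring, C2 and N9. It is a stereocentre, drawn as one enantiomer. C2 and C7 make up a vinyl group, with C7 as its methylene end. The azide now runs outward from C8 as N9, N4, N1, with the formal plus charge on N4 and the formal minus charge on N1, the end atom.

Which bonds are new, and which are gone? N9-C8 forms, and N1-C7 breaks. C2-C8 drops to a single bond, and C7-C2 rises to a double bond.

The two levels differ in how the energy is computed, not in the structures: the geometries are those of B3LYP-D3(BJ)/def2-SVP; by reaction energy is meant the difference between the reactant and the product, each at its lowest located minimum; the energies are electronic, in the gas phase. This step's reaction energy is 2.9 kcal/mol at M06-2X/def2-TZVP and 1.9 kcal/mol at ωB97M-V/def2-TZVP, a shift of -1.0 kcal/mol. Within the class, over 108 counted steps, the same change of level shifts the reaction energy by -0.7 kcal/mol in the median, by -1.0 kcal/mol to -0.1 kcal/mol in eight of ten; among those counted, this step lies at the lower end of that span. On a further step of the class, the class's rule gives that step's reaction energy at ωB97M-V/def2-TZVP as the one at M06-2X/def2-TZVP less 0.7 kcal/mol, with a margin of 0.6 kcal/mol (how far that span reaches from its median); the margin is on the shift between the two levels alone, not on how accurate either level is. Worked on this step, 2.9 kcal/mol less 0.7 kcal/mol makes 2.2 kcal/mol; the value computed at ωB97M-V/def2-TZVP is 1.9 kcal/mol, 0.3 kcal/mol away, inside the margin.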